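Take the groups at the reacting atoms, as you can read them off the drawing: `C/[N:4]=[N+:9](\C)[N-:1]c1cccc(Cl)c1.Br[C:7]#[CH:6]>>C[N:4]1[N:9](C)[N:1](c2cccc(Cl)c2)[C:7](Br)=[CH:6]1`. As drawn, from left to right, this step is a 1,3-dipolar cycloaddition of an azimine to an alkyne.

What do you find on the azimine, `C/[N:4]=[N+:9](\C)[N-:1]c1cccc(Cl)c1`? Its three nitrogens form a chain, with N9 at the centre and N4 and N1 at the two ends. N4 carries a methyl group, and N9 carries the second methyl group. N1 carries a benzene ring whose chlorine stands meta to the nitrogen. You also see formal charges here: a plus on N9 and a minus on N1. N4-N9 is drawn as a double bond.

And the alkyne, `Br[C:7]#[CH:6]`? This is bromoacetylene. C7 bears the bromine, C6 bears a hydrogen, and C6-C7 is a triple bond.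

What is new on the product side? Two bonds form, N4-C6 and N1-C7. The bromine-bearing carbon is therefore bonded to the nitrogen with the aromatic ring, and the hydrogen-bearing carbon to a nitrogen with a methyl group.

Which bonds are gone? Look closely, and you find that no bond is lost outright: every connection of the two reactants is still there. N4-N9 drops to a single bond, and C6-C7 drops to a double bond. Neither formal charge remains in the drawing. What do you have at the end? You have one neutral molecule, `C[N:4]1[N:9](C)[N:1](c2cccc(Cl)c2)[C:7](Br)=[CH:6]1`, built on a five-membered ring of three nitrogens and two carbons.

Both reaction energies are differences between the separate, relaxed molecules of the two sides, product side less reactant side; throughout this class two molecules become one; energies, geometries and harmonic frequencies alike come from B3LYP-D3(BJ)/def2-SVP, gas phase. For this step the calculation gives a reaction energy of -69.3 kcal/mol in electronic energy and of -65.4 kcal/mol with zero-point energy: its correction is +3.9 kcal/mol. Every vibration keeps some energy even at absolute zero, its zero-point energy; two molecules end as one, so free motion has turned into further vibrations, and the product side holds more zero-point energy. Across all classes, over 22,029 computed steps in which two molecules become one (none larger than 28 non-hydrogen atoms), the corrections centre on a median of +4.5 kcal/mol, with four in five between +3.4 kcal/mol and +5.6 kcal/mol; for a similar step of a class not counted here: add 4.5 kcal/mol to its electronic reaction energy; margin 1.1 kcal/mol. That count is mostly of cycloadditions, though, and a whole class of any kind can lie outside its margin. In this one class 413 steps are counted: median correction +4.1 kcal/mol, four fifths of them between +3.6 kcal/mol and +4.5 kcal/mol; this step lies inside that range. With the class known, add 4.1 kcal/mol to a further step's electronic reaction energy to get the one with zero-point energy, with a margin of 0.5 kcal/mol, as far as that range reaches from the median; neither margin says how accurate a reaction energy is at this level: each measures the spread of the correction. The coarser rule, worked on this step, gives -64.8 kcal/mol where the calculation has -65.4 kcal/mol: 0.6 kcal/mol apart, inside the coarser rule's margin of 1.1 kcal/mol. By the class's median, -69.3 kcal/mol plus 4.1 kcal/mol, the estimate for this step is -65.2 kcal/mol: a gap of 0.2 kcal/mol to the computed -65.4 kcal/mol, inside the class's margin of 0.5 kcal/mol; here the class's rule comes nearer.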